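`FC(F)(COC(=O)C1=C[C@H]([C@]2(CC[C@@H]1[C@@H]2O)[C@]([O-:6])([NH2+:9]CCC)OC)OC(CC)CC)F.c1ccc[c:8]([nH:4]1)=[O:5]`

Which of the two transferring hydrogens, H4 or H9, stands closer to its new oxygen at the transition state of this step? The step as drawn is `FC(F)(COC(=O)C1=C[C@H]([C@]2(CC[C@@H]1[C@@H]2O)[C@]([O-:6])([NH2+:9]CCC)OC)OC(CC)CC)F.c1ccc[c:8]([nH:4]1)=[O:5]>>[C@@H]1(OC(CC)CC)C=C([C@H]2[C@@H]([C@@]1(CC2)[C@](OC)([OH:6])[NH:9]CCC)O)C(=O)OCC(F)(F)F.c1cc[n:4][c:8](c1)[OH:5]`. What happens here is a proton relay via 2-pyridone which converts a zwitterionic tetrahedral adduct into the neutral one.

The structures give the bond changes. In the substrate, one tetrahedral carbon carries O6 with a formal negative charge, a methoxy group, a ring carbon and N9. N9 bears the propyl group, H9, a second hydrogen and a formal positive charge. In the pyridone, H4 sits on the ring nitrogen N4, and O5 is the carbonyl oxygen on C8. Two bonds form, O6-H4 and H9-O5, and two break, N9-H9 and N4-H4. In the products, O6 is a hydroxyl oxygen on the tetrahedral carbon, N9 is neutral, and the pyridone has become the hydroxypyridine, with the former H9 on O5 and no hydrogen on N4.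

The reference lengths are N9-H9 at 1.04 Å at the path's start and N4-H4 at 1.05 Å at the start of the path. On the other side of the step stand O6-H4 at 1.00 Å in the path's last minimum and H9-O5 at 1.00 Å at the path's end.

What do the four bonds measure at the saddle point, and what bond orders go with those lengths? What is the bond order of O5-C8, drawn as a carbonyl in the pyridone and as a single bond in the hydroxypyridine? Throughout, the Wiberg bond orders come from GFN2-xTB.

For the forming bonds, O6-H4 in the transition structure, 1.08 Å, is shorter than H9-O5, 1.36 Å: H4 is the answer to the question. For the breaking bonds, N9-H9 in the transition state, 1.16 Å, is shorter than N4-H4, 1.45 Å. The forming bonds appear as O6-H4 with a bond order of 0.61 at the transition state and H9-O5 with a bond order of 0.29. The breaking bonds appear as N9-H9 with a bond order of 0.59 and N4-H4 with a bond order of 0.25. The carbonyl bond of the pyridone appears as O5-C8 with a bond order of 1.33.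

What is the barrier, and where does the step finish? For the energies, barriers count from the reactant-side minimum, in gas-phase free energy (low modes after Grimme, 1 atm and 298 K), if nothing else is said; in that minimum the molecules lie together as a single complex. The neural network potential OrbMol v2 gave both geometries and energies. The calculation shows a 3.9 kcal/mol barrier. For the whole step it gives a 1.0 kcal/mol reaction energy, between the two end minima, the products lying together as one complex. The path was followed from a single initial conformer. The potential imitates ωB97M-V in def2-TZVPD. A correction fitted to DFT on like steps lowered the energy of the saddle point by three tenths of a kcal/mol.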